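What bonds change in `C/C(Br)=[C:1]1\[CH2:9][C:6](=O)[O:2]1>>CC(Br)=[C:1]=[O:2].O=[C:6]=[CH2:9]`, and where does the barrier of this step stand within its class?

The step drawn here, read from left to right, is a [2+2] cycloreversion of a 4-alkylidene beta-lactone to two ketenes.

The bonds that change are these: C9-C1 breaks, C6-O2 breaks, C9-C6 rises to a double bond, and O2-C1 rises to a double bond. The reactant is a four-membered lactone ring of C1, C9, C6 and O2. C9 is a methylene carbon, C6 the carbonyl carbon with its oxygen outside the ring, and O2 the ring oxygen bonded to both C6 and C1. C1 carries an exocyclic double bond to a carbon that bears bromine and a methyl group. O2 and C1 end up in the substituted ketene, with the bromine and the methyl group at its terminal carbon. C6 and C9 end up in the unsubstituted ketene, with C9 as its methylene end.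

A solvent model enters by single points alone, on the geometries optimised in the gas phase; the zero of every barrier is the reactant at its lowest located minimum; the barriers told here are electronic energies, all at B3LYP-D3(BJ)/def2-SVP. For this step the calculation gives a barrier of 49.2 kcal/mol in the gas phase and of 41.7 kcal/mol in a conductor-like polarizable continuum model of acetonitrile, a shift of -7.5 kcal/mol with the change of medium. Taking the 55 counted steps of the class together, the median of the shifts is -4.7 kcal/mol, and -7.1 kcal/mol to -2.9 kcal/mol is the span of eight in ten; this step, itself counted, lies below that span. Where a further step of this class comes in, the barrier in the gas phase less 4.7 kcal/mol serves as the estimate of the one in the conductor-like model of acetonitrile, plus or minus 2.4 kcal/mol, the farthest that the span runs from its median; the margin tells how well the one medium's barrier can stand in for the other's, nothing on the continuum model's accuracy; at 2.4 kcal/mol the margin is over half of the median's 4.7 kcal/mol: the rule says which way the barrier shifts rather than how far. For the step at hand, 49.2 kcal/mol less 4.7 kcal/mol gives 44.5 kcal/mol; computed in the conductor-like model of acetonitrile, the barrier is 41.7 kcal/mol, so that 2.8 kcal/mol lies between the two, outside the margin; with nothing taken off the gap would be 7.5 kcal/mol.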